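Reading `[CH:8]#[N+:5][NH-:2].Fc1ccc([CH:4]=[O:1])cc1>>Fc1ccc([C@@H:4]2[NH:2][N:5]=[CH:8][O:1]2)cc1` left to right, C8-O1 and N2-C4 are the bonds I have to make, and C8-N5 and O1-C4 are the ones that lose order. The step drawn here, read from left to right, is a 1,3-dipolar cycloaddition of a nitrile imine to a carbonyl group.

Start with the nitrile imine, `[CH:8]#[N+:5][NH-:2]`. It is a chain of three heavy atoms, C8, N5 and N2, with N5 in the middle. C8 is the terminal carbon, carrying one hydrogen and a triple bond to N5. N5 has the formal plus charge and is bonded to those two neighbours alone. N2 is the other end of the chain, with one hydrogen and the formal minus charge. Those two hydrogens are all that either end carries: there are no substituents here.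

The other molecule, `Fc1ccc([CH:4]=[O:1])cc1`, is para-fluorobenzaldehyde. Its reacting atoms are the aldehyde carbon C4 and the carbonyl oxygen O1. C4 holds one hydrogen and the benzene ring, and the fluorine stands on the ring carbon para to C4. None of the changing bonds touches the benzene ring or its fluorine.

Note the pairing as drawn: the carbon end C8 goes to the oxygen O1, and the nitrogen end N2 goes to the carbon C4. C8-N5 drops from a triple to a double bond, and O1-C4 drops to a single bond. At the saddle point the reacting atoms form a ring of five atoms.

The product, `Fc1ccc([C@@H:4]2[NH:2][N:5]=[CH:8][O:1]2)cc1`, has a new ring of five atoms, closed by C8-O1 and N2-C4. The formal charges are gone, and C4 is now a stereocentre bearing the fluorophenyl group.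

In this class two molecules meet at the saddle point; level, geometries and harmonic frequencies: B3LYP-D3(BJ)/def2-SVP, gas phase; both barriers count from the separated molecules. Added here is the change in zero-point energy, the energy that a molecule's vibrations keep even at absolute zero. This reaction's barrier: 5.3 kcal/mol in electronic energy, 6.8 kcal/mol with zero-point energy; the correction is +1.5 kcal/mol. Over 39 counted reactions of the class: a median of +1.4 kcal/mol, +0.8 kcal/mol to +1.9 kcal/mol for four in five. Adding 1.4 kcal/mol to the electronic barrier of each of these reactions gave the one with zero-point energy to within 0.6 kcal/mol in at least four cases in five: the margin to keep. 5.3 kcal/mol plus 1.4 kcal/mol makes 6.7 kcal/mol; computed: 6.8 kcal/mol; the gap, 0.1 kcal/mol, lies inside the margin.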